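What can be known before any number exists? The forecaster could see the two structures, the bonds that change, the level and the medium; it could see no energy, distance or charge from the calculation. Partner A is `C/[N+:5]([O-:1])=[N:8]/C(F)(F)F`, which bears O1, N5 and N8, and partner B is `[CH:6]#[C:9]OC`, which bears C6 and C9. In partner A, N5 carries O1 and a methyl group and is double-bonded to N8, and N8 carries the trifluoromethyl group. In partner B, C9 carries the methoxy group and is triple-bonded to C6, the terminal carbon. N8-C9 and O1-C6 form. The product, as drawn, holds a five-membered ring, and in it N8-N5 drops to a single bond and C9-C6 to a double bond. Three things have to be settled from there: how high the barrier stands, how far apart the joining atoms are at the transition state, and where that transition state lies along the path.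

The forecaster reasoned that the nitrogen-oxygen unit would be a weak partner, reluctant to give up its charge separation. It reasoned that the trifluoromethyl group would make N8 the electrophilic end and that O1 would stay the nucleophilic end. The methoxy group on C9 was expected to push density onto C6, and that would make C6 the nucleophilic carbon and C9 the electrophilic one. The forecaster concluded that the pairing of N8 with C9 and O1 with C6 would join like with like, and it judged that the polar matching would be poor. The forecaster expected a barrier well above that of a matched cycloaddition. The forecaster assumed that no strong polar pull would drive one bond far ahead. It expected O1-C6 to be the more advanced bond, and it expected N8-C9 to trail. The forecaster reasoned that the oxygen-carbon bond would be the shorter in the product and that C6 would be small and accessible. It expected both distances to be moderate. It concluded that the transition state would sit centrally along the path.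

Now the calculation. What follows is enthalpy at ωB97M-V/def2-TZVP on geometries from B3LYP-D3(BJ)/def2-SVP in the gas phase wherever nothing else is named, with each barrier counted from the complex of the two partners. Does anything stand between the complex and the ring? The path runs in one stage. Which pair of frontier orbitals lies nearest in energy? One pairing has the HOMO of partner B at -6.6 eV at B3LYP-D3(BJ)/def2-SVP and the LUMO of partner A at -2.4 eV at B3LYP-D3(BJ)/def2-SVP. The other pairing has the HOMO of partner A at -8.3 eV at B3LYP-D3(BJ)/def2-SVP and the LUMO of partner B at 1.3 eV at B3LYP-D3(BJ)/def2-SVP. The gap from the HOMO of partner B to the LUMO of partner A at B3LYP-D3(BJ)/def2-SVP, 4.2 eV, is smaller than the gap from the HOMO of partner A to the LUMO of partner B at B3LYP-D3(BJ)/def2-SVP, 9.7 eV.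

How high is the climb from the complex? On the geometries optimised at B3LYP-D3(BJ)/def2-SVP, the saddle point's and those of the minima on both sides, the barrier in enthalpy above the complex of the two partners in the gas phase comes to 24.0 kcal/mol at B3LYP-D3(BJ)/def2-SVP, 25.4 kcal/mol at B3LYP/6-31G(d), 23.6 kcal/mol at PBE0-D3(BJ)/def2-SVP, 26.5 kcal/mol at PBE0-D3(BJ)/def2-TZVP and 29.7 kcal/mol at ωB97M-V/def2-TZVP. The blind forecast of 27.0 kcal/mol for the barrier in enthalpy above the complex of the two partners at ωB97M-V/def2-TZVP//B3LYP-D3(BJ)/def2-SVP in the gas phase was 2.7 kcal/mol too low. And what separates the two ends of the path? The calculation arrives at a reaction energy in enthalpy between the minima at the two ends of the path at ωB97M-V/def2-TZVP//B3LYP-D3(BJ)/def2-SVP in the gas phase that comes to -38.0 kcal/mol.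

Next come the distances between the joining atoms. The optimised structures set an N8-C9 distance of 1.46 Å at the product end of the path beside an N8-C9 distance of 2.24 Å at the transition state. The forecast of 2.25 Å for N8-C9 was 0.01 Å too long, which counts as a hit. At the oxygen end, the same structures have an O1-C6 distance of 1.37 Å at the product end of the path and an O1-C6 distance of 2.00 Å at the transition state. The forecast of 2.05 Å for O1-C6 was 0.05 Å too long, which counts as a hit.

A distance is one measure; the order of a bond is another, and it needs a definition. Charges are IAO charges and bond orders are Wiberg bond orders in the IAO basis, at B3LYP-D3(BJ)/def2-SVP. The bond order of N8-C9 at the transition state, 0.29, is smaller than that of O1-C6, 0.39. The other three bonds on the list show N8-N5 with a bond order of 1.28 at the transition state, C9-C6 with a bond order of 2.32 and N5-O1 with a bond order of 1.29. What of the charges on the joining atoms? On partner B, the calculation sets C6 with a charge of -0.36 e at the reactant end of the path beside C6 with a charge of -0.21 e at the transition state, and at the other carbon it sets C9 with a charge of 0.17 e at the reactant end of the path beside C9 with a charge of 0.14 e at the transition state. On partner A, the pairs are O1 with a charge of -0.38 e at the reactant end of the path with O1 with a charge of -0.33 e at the transition state, and N8 with a charge of -0.34 e at the reactant end of the path with N8 with a charge of -0.31 e at the transition state.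

How much of the change in bonding has happened at the saddle point? N8-C9 stands at 30% of its change in bond order, and O1-C6 stands at 37% of its change in bond order. On average the two forming bonds stand at 34% of their change in bond order. As to where the transition state stands along the path, the blind forecast that the transition state would be central does not hold: this is an early transition state.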